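`C/[N:4]=[C:8](\C)[CH2:9][C:3](N)=O`

Question: for the shift of the carbamoyl carbon C3 from C9 to N4 in `C/[N:4]=[C:8](\C)[CH2:9][C:3](N)=O`, how high is the barrier at each of the levels applied to the same optimised geometries?

At the saddle point the reacting atoms C3, N4, C8 and C9 form a ring of four atoms, and every bond that changes lies in it. The reactant, with labels `C/[N:4]=[C:8](\C)[CH2:9][C:3](N)=O`, carries the amide carbon C3 on the methylene carbon C9. C9 is bonded to the imine carbon C8, which is doubly bonded to N4. In the product, `C[N:4]([C:3](N)=O)[C:8](C)=[CH2:9]`, C3 stands on N4. Reading one structure against the other gives the changes. C9-C3 breaks. C3-N4 forms. C9-C8 rises to a double bond. C8-N4 drops to a single bond. N4 keeps its methyl group and C8 keeps its own, and the amide group on C3 is carried along unchanged. The whole step is `C/[N:4]=[C:8](\C)[CH2:9][C:3](N)=O>>C[N:4]([C:3](N)=O)[C:8](C)=[CH2:9]`.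

What remains open cannot be read from the drawings. How high does the saddle point lie above the reactant? What does each of the other levels give for that height? Where does the product lie against the reactant?

An energy needs its convention, and it holds for the whole answer: the level is B3LYP-D3(BJ)/def2-SVP in the gas phase and the energies are given in electronic energy, unless something else is named; a barrier is counted from the minimum at the reactant end of the path.

For the height of the saddle point, on the geometries optimised at B3LYP-D3(BJ)/def2-SVP, the saddle point's and those of the minima on both sides, the barrier in electronic energy above the minimum at the reactant end of the path in the gas phase comes to 57.4 kcal/mol at B3LYP-D3(BJ)/def2-SVP, 57.8 kcal/mol at B3LYP/def2-SVP, 57.4 kcal/mol at M06-2X/def2-TZVP and 57.2 kcal/mol at ωB97M-V/def2-TZVP.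

The reaction energies come next, in the same order of levels. At the geometry's own level the calculation finds a reaction energy in electronic energy between the minima at the two ends of the path at B3LYP-D3(BJ)/def2-SVP in the gas phase that comes to 0.0 kcal/mol. With the dispersion term left out, the two ends of the path are separated by a reaction energy in electronic energy between the minima at the two ends of the path at B3LYP/def2-SVP//B3LYP-D3(BJ)/def2-SVP in the gas phase that comes to 1.1 kcal/mol. The third level yields a reaction energy in electronic energy between the minima at the two ends of the path at M06-2X/def2-TZVP//B3LYP-D3(BJ)/def2-SVP in the gas phase that comes to -1.6 kcal/mol. The fourth has a reaction energy in electronic energy between the minima at the two ends of the path at ωB97M-V/def2-TZVP//B3LYP-D3(BJ)/def2-SVP in the gas phase that comes to 0.2 kcal/mol.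

Now the shifts of the barrier against the geometry's own level. As for the dispersion term, at B3LYP-D3(BJ)/def2-SVP, in electronic energy, the D3(BJ) dispersion term moves the barrier, counted from the minimum at the reactant end of the path, by 0.4 kcal/mol, which counts as about the same. For the next level, in electronic energy in the gas phase, the change from B3LYP-D3(BJ)/def2-SVP to M06-2X/def2-TZVP//B3LYP-D3(BJ)/def2-SVP moves the barrier, counted from the minimum at the reactant end of the path, by 0.1 kcal/mol, which counts as about the same. For the remaining one, in electronic energy in the gas phase, the change from B3LYP-D3(BJ)/def2-SVP to ωB97M-V/def2-TZVP//B3LYP-D3(BJ)/def2-SVP moves the barrier, counted from the minimum at the reactant end of the path, by 0.2 kcal/mol, which counts as about the same.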